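As drawn in `COC(OC)[C@H:1]1[C:7](OC)=[C:5](OC)[C:3]1=O>>COC(OC)/[CH:1]=[C:7](\OC)[C:5](OC)=[C:3]=O`, a hydrogen and a dimethoxymethyl group sit on C1, methoxy groups sit on C7 and C5, and C3 carries the carbonyl oxygen. The reactant is a four-membered carbon ring of these four atoms, with a double bond between C5 and C7 and with C1 as its one stereogenic centre. The carbon of the dimethoxymethyl group stands outside the ring, bonded to C1, and bears two methoxy groups and a hydrogen of its own. The ring opens at the single bond joining the carbonyl carbon to the substituted carbon: C3-C1 breaks. In the same step C7-C1 rises to a double bond, C5-C7 drops to a single bond and C3-C5 rises to a double bond. The product is an open chain: C1 now bears its hydrogen and the dimethoxymethyl group on a new double bond to C7, and C3, doubly bonded to both C5 and its oxygen, is the central carbon of two adjacent double bonds.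

31 reactions that we have computed ourselves make up a card (a summary in numbers, counted over reactions of one class) of this reaction's class: each is, as drawn, an electrocyclic ring opening of a cyclobutenone to a vinylketene; these reactions all start from a cyclobutenone with one group or two groups at position 4 and a substituted alkyl group at position 3 or 4; for each the path counted is the one that forms the new stereogenic double bond in the (Z) form. All energies here are electronic, at ωB97M-V/def2-TZVP//B3LYP-D3(BJ)/def2-SVP in the gas phase, and a barrier is measured from the minimum at the reactant end of the path. 30.5 kcal/mol is the card's median barrier, and 24.9 kcal/mol to 32.5 kcal/mol holds eight of ten of its barriers. As an estimate for a member left out, the median of the others has a mean absolute error of 3.1 kcal/mol; for 45% of the members it lies within two kcal/mol. The card's estimate for this reaction, made without it, comes to 30.7 kcal/mol. Computed, this reaction's barrier comes to 29.2 kcal/mol. Against the card's middle eight tenths this barrier lies inside the span. At 1.5 kcal/mol too high, the estimate's miss is smaller than the card's mean error of 3.1 kcal/mol. At the saddle point, C3-C1 spans 2.09 Å to 2.18 Å over the card's middle eight tenths, is estimated at 2.12 Å and calculated at 2.25 Å.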